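The forecaster could see the two structures and the bonds that change, and no number from the calculation. The reaction as drawn is `FC(F)(F)/[CH:7]=[CH:3]/[CH:4]=[CH2:6].Fc1cc(F)cc(C[CH:1]=[O:8])c1>>Fc1cc(F)cc(C[C@H:1]2[C@@H:7](C(F)(F)F)[CH:3]=[CH:4][CH2:6][O:8]2)c1`.

As drawn, from left to right, this step is a hetero-Diels-Alder reaction of a diene with a heterodienophile. Partner A is `[CH2:6]=[CH:4]/[CH:3]=[CH:7]/C(F)(F)F`, which bears C3, C4, C6 and C7, and partner B is `[O:8]=[CH:1]Cc1cc(F)cc(F)c1`, which bears C1 and O8.

Read the drawing from a chemist's side of the bench. The trifluoromethyl group sits on C7, at one end of the four-carbon chain C7, C3, C4, C6, and C6 is the bare methylene end. In the aldehyde, C1 carries the oxygen O8 and is tied through a methylene to a difluorophenyl ring. C7-C1 forms and C6-O8 forms, so a six-membered ring closes. In the drawn product, C3-C4 rises to a double bond, while C7-C3, C4-C6 and C1-O8 each drop to a single bond.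

The forecaster reasoned that the trifluoromethyl group would drain electron density from the diene and leave it a weak nucleophile. It reasoned that the aldehyde would be a reluctant partner without an acid to activate it. The forecaster expected a small orbital stabilisation and an entropy cost for joining two molecules into one ordered ring. Those two items should push the free-energy barrier up. The forecaster reasoned that C1 would be the electrophilic site and would draw C7 in close. The forecaster thought that the oxygen lone pair would be a poor partner for C6, and that O8 would have no need to come close. The forecaster pictured both new bonds as still stretched at the saddle point. It pictured the diene and the carbonyl as already changing. The forecaster concluded that the transition state would be central.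

Now to the calculation, where the path has a single stage. At its saddle point the reacting atoms form a ring of six atoms, and the approach is endo.

Start with the carbon-carbon contact: the optimised structure has C7-C1 measuring 2.08 Å at the transition state. The forecast of 2.10 Å for C7-C1 proved 0.02 Å too long, which counts as a hit. At the oxygen end of the forming ring stands C6-O8 measuring 1.99 Å. The forecast of 2.30 Å for C6-O8 proved 0.31 Å too long. For scale, the finished ring has C7-C1 measuring 1.55 Å at the product end of the path and C6-O8 measuring 1.42 Å.

Next comes the bonding, and charges are IAO charges and bond orders are Wiberg bond orders in the IAO basis, at B3LYP-D3(BJ)/def2-SVP. The two new contacts show a bond order of 0.45 for C7-C1 at the transition state and a bond order of 0.38 for C6-O8. The old carbonyl has a bond order of 1.44 for C1-O8. Along the carbon chain the calculation has a bond order of 1.37 for C7-C3, a bond order of 1.44 for C3-C4 and a bond order of 1.44 for C4-C6. Measured against the whole change from one end of the path to the other, C7-C1 stands at 47% of its change in bond order, and C6-O8 stands at 39% of its change in bond order. On average the two forming bonds stand at 43% of their change in bond order.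

Where on the path does that put the transition state? The blind forecast that the transition state would be central holds: this is a central transition state.

Now the energies, where the level is M06-2X/def2-TZVP//B3LYP-D3(BJ)/def2-SVP in the gas phase, the energies are given in free energy (low modes after Grimme, 1 atm) and a barrier is counted from the separated molecules, unless something else is named. Getting the two molecules into their saddle-point shapes carries a price, and the electronic distortion energy of partner B at B3LYP-D3(BJ)/def2-SVP in the gas phase, 13.8 kcal/mol, is smaller than that of partner A, 28.4 kcal/mol. Against that price stands an electronic interaction energy of -27.3 kcal/mol between the two distorted partners at the transition state at B3LYP-D3(BJ)/def2-SVP in the gas phase. Charge crosses between the molecules on the way: partner A has given up 0.16 e of charge at the transition state. On the frontier orbitals, the gap from the HOMO of partner A to the LUMO of partner B at B3LYP-D3(BJ)/def2-SVP, 6.1 eV, is larger than the gap from the HOMO of partner B to the LUMO of partner A at B3LYP-D3(BJ)/def2-SVP, 5.2 eV.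

The step as a whole comes with a reaction energy of -6.5 kcal/mol between the separate, relaxed molecules of the two sides, in free energy (low modes after Grimme, 1 atm) at M06-2X/def2-TZVP//B3LYP-D3(BJ)/def2-SVP in the gas phase. For the climb itself, the calculation has a 14.8 kcal/mol barrier above the separated molecules, in electronic energy at B3LYP-D3(BJ)/def2-SVP in the gas phase. The climb in free energy comes out as a 40.7 kcal/mol barrier above the separated molecules, in free energy (low modes after Grimme, 1 atm) at M06-2X/def2-TZVP//B3LYP-D3(BJ)/def2-SVP in the gas phase. The blind forecast of 34.0 kcal/mol for the barrier in free energy (low modes after Grimme, 1 atm) above the separated molecules at M06-2X/def2-TZVP//B3LYP-D3(BJ)/def2-SVP in the gas phase proved 6.7 kcal/mol too low.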